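What exactly changes between the two sides of this step, atom by atom?

Begin with the left side and the groups at its reacting atoms. One molecule, `CC[C:3]#[N+:1][CH2-:4]`, carries an ethyl group on C3, and its other end, C4, is a methylene end with two hydrogens. The other, `C[C:5]#[C:2]c1cccc(Cl)c1`, is an alkyne with a methyl group on C5 and, on C2, a phenyl ring that has a chlorine meta to the alkyne. In the molecule with the ethyl group, N1 bears the formal positive charge and C4 the formal negative charge. The right side is one molecule, `CC[C:3]1=[N:1][CH2:4][C:5](C)=[C:2]1c1cccc(Cl)c1`.

The step drawn here, read from left to right, is a 1,3-dipolar cycloaddition of a nitrile ylide to an alkyne.

Two bonds form: C3-C2 joins the ethyl-bearing carbon to the aryl-bearing carbon, and C4-C5 joins the methylene end to the methyl-bearing carbon. None of the bonds of the left side is gone outright. C2-C5, the triple bond of the alkyne, is a double bond in the product. The bond between N1 and the ethyl-bearing carbon is drawn triple on the left and double on the right. The product carries neither formal charge. Its new ring has five members, one of them a nitrogen. C3-C2 is a single bond lying between the ring's two double bonds, and C4 is the one ring atom bonded by single bonds alone.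

Throughout this class two molecules become one; each reaction energy is the difference between the separate, relaxed molecules of the two sides: what the product side has, less what the reactant side has; everything here is at B3LYP-D3(BJ)/def2-SVP in the gas phase, the geometries and harmonic frequencies too. A correction of +5.3 kcal/mol leads from this step's reaction energy of -90.2 kcal/mol in electronic energy to -84.9 kcal/mol with zero-point energy. Zero-point energy is what vibrations hold even at absolute zero; one molecule made from two has more vibrations than the two had together. Class aside, over 22,029 computed steps in which two molecules become one, none larger than 28 non-hydrogen atoms, the median of the corrections is +4.5 kcal/mol and four in five fall between +3.4 kcal/mol and +5.6 kcal/mol; for a similar step of a class not counted here: add 4.5 kcal/mol to its electronic reaction energy; margin 1.1 kcal/mol. That margin comes from the classes counted, most of them cycloadditions, and holds less often outside them. Among 296 counted steps of this class the median correction is +5.7 kcal/mol; +5.4 kcal/mol to +6.4 kcal/mol holds four in five; this step lies under that range. The reaction energy with zero-point energy of a further step of this class is estimated by its electronic reaction energy plus 5.7 kcal/mol, the margin being 0.7 kcal/mol, that range's farthest reach from its median; the two margins come from how far the corrections scatter; the error of the level itself is in neither. The coarser rule, worked on this step, gives -85.7 kcal/mol where the calculation has -84.9 kcal/mol: 0.8 kcal/mol apart, inside the coarser rule's margin of 1.1 kcal/mol. By the class's median, -90.2 kcal/mol plus 5.7 kcal/mol, the estimate for this step is -84.5 kcal/mol: a gap of 0.4 kcal/mol to the computed -84.9 kcal/mol, inside the class's margin of 0.7 kcal/mol; the nearer estimate is the class's; since the class's margin is the longer side of the class's range, a step beyond the end nearer the median can still lie inside that margin.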